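A: Start from the drawn structure, `C[C@@H:2]([OH:4])[C@@H:5](O)[CH:8]=[O:3]`. C2 carries a methyl group and the hydroxyl group whose oxygen is O4 and whose hydrogen is H4. Its neighbour C5 carries a second hydroxyl group and is joined to the aldehyde carbon C8, whose oxygen is O3.

B: And the products?

A: They are `C[CH:2]=[O:4]` and `O/[CH:5]=[CH:8]\[OH:3]`. C2-C5 breaks, which splits the chain into two fragments. O4-H4 breaks and O3-H4 forms, so the hydrogen moves from the hydroxyl oxygen to the aldehyde oxygen.

B: The remaining bonds along that chain?

A: C2-O4 rises to a double bond, which gives the new aldehyde. C5-C8 rises to a double bond, and C8-O3 drops to a single bond, which gives the enediol.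

B: Count the reacting atoms for me.

A: C2, O4, H4, O3, C8 and C5. At the saddle point they form a ring of six atoms.

B: Where do the geometries come from?

A: The saddle point and the minima on both sides of it were optimised at B3LYP-D3(BJ)/def2-SVP; the other levels are single points on those structures.

B: Then state your convention for the energies.

A: In what I quote, barriers are counted from the minimum at the reactant end of the path; unless something else is named they are given in electronic energy, in the gas phase, at B3LYP-D3(BJ)/def2-SVP.

B: How does the barrier respond when dispersion correction is left out of the level's name and the basis set is kept?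

A: Set against B3LYP-D3(BJ)/def2-SVP, B3LYP/def2-SVP//B3LYP-D3(BJ)/def2-SVP moves the barrier, counted from the minimum at the reactant end of the path, by 0.8 kcal/mol, which counts as about the same, both in electronic energy in the gas phase.

B: Which way does it go at the next level?

A: Set against B3LYP-D3(BJ)/def2-SVP, M06-2X/def2-TZVP//B3LYP-D3(BJ)/def2-SVP raises the barrier, counted from the minimum at the reactant end of the path, by 3.7 kcal/mol, both in electronic energy in the gas phase.

B: And at the remaining one?

A: Set against B3LYP-D3(BJ)/def2-SVP, ωB97M-V/def2-TZVP//B3LYP-D3(BJ)/def2-SVP raises the barrier, counted from the minimum at the reactant end of the path, by 6.2 kcal/mol, both in electronic energy in the gas phase.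

B: How high are the barriers themselves, in that order of levels?

A: The calculation gives a barrier of 29.6 kcal/mol in electronic energy above the minimum at the reactant end of the path at B3LYP-D3(BJ)/def2-SVP in the gas phase.

B: Next?

A: Next comes a barrier of 30.4 kcal/mol in electronic energy above the minimum at the reactant end of the path at B3LYP/def2-SVP//B3LYP-D3(BJ)/def2-SVP in the gas phase.

B: Go on.

A: Then the calculation gives a barrier of 33.4 kcal/mol in electronic energy above the minimum at the reactant end of the path at M06-2X/def2-TZVP//B3LYP-D3(BJ)/def2-SVP in the gas phase.

B: The fourth?

A: The calculation gives a barrier of 35.8 kcal/mol in electronic energy above the minimum at the reactant end of the path at ωB97M-V/def2-TZVP//B3LYP-D3(BJ)/def2-SVP in the gas phase.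

B: What about the energy between the two ends of the path?

A: For the geometry's own level the calculation gives a 12.4 kcal/mol reaction energy in electronic energy between the minima at the two ends of the path at B3LYP-D3(BJ)/def2-SVP in the gas phase.

B: The others?

A: The next result is an 11.2 kcal/mol reaction energy in electronic energy between the minima at the two ends of the path at B3LYP/def2-SVP//B3LYP-D3(BJ)/def2-SVP in the gas phase.

B: Continue.

A: After that the calculation gives a 15.5 kcal/mol reaction energy in electronic energy between the minima at the two ends of the path at M06-2X/def2-TZVP//B3LYP-D3(BJ)/def2-SVP in the gas phase.

B: One remains.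

A: It comes out as a 16.1 kcal/mol reaction energy in electronic energy between the minima at the two ends of the path at ωB97M-V/def2-TZVP//B3LYP-D3(BJ)/def2-SVP in the gas phase.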